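What does this step do at its reacting atoms, and how high is its barrier?

Start with the groups on and next to the reacting atoms, as drawn in this step: `[H]/[N:2]=[CH:6]\N.C=N[CH:3]([NH2:5])[CH2:8]C>>[H]/[N:5]=[CH:3]/N=C.C[CH2:8][CH:6](N)[NH2:2]`. Steps of two public data sets, computed anew, with the same pattern of forming, breaking and order-changing bonds between the same elements make up its class.

Now take the molecules one at a time. One of them is formamidine, `[H]/[N:2]=[CH:6]\N`. Its single carbon, C6, bears a hydrogen and an amino group, and a double bond joins it to N2, which carries one hydrogen. The other molecule, `C=N[CH:3]([NH2:5])[CH2:8]C`, has four different groups on C3: a hydrogen, the amino nitrogen N5, a second nitrogen that is double-bonded to a methylene end, and C8. C8 is the methylene carbon of an ethyl group. N5 carries two hydrogens, and H5 is one of them. Neither molecule bears a formal charge.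

Two bonds break and two form. C8-C3 breaks and C6-C8 forms, so the ethyl group passes from C3 to C6. H5-N5 breaks and N2-H5 forms, so H5 passes from N5 to N2. C3-N5 rises to a double bond, and C6-N2 drops to a single bond. At the saddle point C8, C3, N5, H5, N2 and C6 form a ring of six atoms. The methylene end keeps its double bond to its nitrogen, and the amino group on C6 and the methyl group on C8 stay as they are.

In `C[CH2:8][CH:6](N)[NH2:2]`, C6 now bears the ethyl group, and N2 is an amino nitrogen with two hydrogens. In `[H]/[N:5]=[CH:3]/N=C`, C3 now has three neighbours, and N5 keeps one hydrogen.

Both barriers are electronic energies in the gas phase, counted from the separated molecules, on geometries from B3LYP-D3(BJ)/def2-SVP. At B3LYP/def2-SVP this step's barrier is 70.0 kcal/mol, at B3LYP-D3(BJ)/def2-SVP 62.2 kcal/mol: a move by -7.8 kcal/mol. Its class, 88 steps computed alike, has a median of -7.2 kcal/mol for that change, with eight of ten from -8.4 kcal/mol to -5.7 kcal/mol: this step lies inside that span. In eight of ten or more of these steps the class's median, added to the barrier at B3LYP/def2-SVP, gave the barrier at B3LYP-D3(BJ)/def2-SVP to within 1.5 kcal/mol: on a next step of the class computed alike allow for that much. For this step the sum is 62.8 kcal/mol and the barrier at B3LYP-D3(BJ)/def2-SVP 62.2 kcal/mol: 0.6 kcal/mol apart, within the allowance; with nothing added the two barriers lie 7.8 kcal/mol apart; this step is itself among the 88 steps counted.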